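In `C(n1c2ncnc(c2cn1)SCC[CH:5]=[CH2:6])c1ccc(cc1)Cl.C1CCCCC1[C:8]#[N+:9][O-:4]>>c1(ccc(cc1)Cn1ncc2c(ncnc21)SCC[C@H:5]1[CH2:6][C:8](C2CCCCC2)=[N:9][O:4]1)Cl`, C6 is the terminal methylene end of the alkene, and C5, doubly bonded to it, carries one hydrogen and a two-carbon chain. That chain reaches through sulfur to a fused bicyclic ring with four nitrogens, and a chlorobenzyl group sits on one of those nitrogens. In the other partner, C8 carries a cyclohexyl ring and is triply bonded to N9, which bears a formal positive charge. N9 is bonded to O4, which bears a formal negative charge. In kind, the step is a cycloaddition of a nitrile oxide to a terminal alkene. Two bonds must form: C6-C8 and C5-O4. C6-C5 becomes a single bond, and C8-N9 becomes a double bond. The product holds a five-membered ring with one oxygen, one nitrogen and three carbons.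

The forecaster had the drawings, the changing bonds, the method and what was asked, and no number. The forecaster reasoned that the sulfur and the fused ring sat too far from C5 to have much electronic effect. The forecaster judged the cyclohexyl group on C8 to be a weak donor. The forecaster expected the barrier to come chiefly from the bending of the dipole at C8. The forecaster expected the carbon-carbon bond to be the more advanced of the two, so C6-C8 should be the shorter distance at the saddle point and C5-O4 the longer. The forecaster pictured the large substrate holding the nitrile oxide through dispersion and dipolar contacts. It reasoned that some of this hold would be lost when the partners reoriented over the alkene, which should add to the barrier. The source of both geometries and energies is OrbMol v2 (a neural network potential). The potential approximates ωB97M-V with def2-TZVPD. Geometries and energies both carry a correction from a small network taught on similar steps at the potential's target DFT level.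

The optimised transition state has a C6-C8 distance of 2.17 Å and C5-O4 at 2.29 Å at the transition state. The forecast of 2.25 Å for C6-C8 ended up 0.08 Å too long. For the carbon-oxygen distance, the forecast of 2.40 Å for C5-O4 was 0.11 Å too long. The charges and the Wiberg bond orders were computed with GFN2-xTB. The two new bonds show a bond order of 0.26 for C6-C8 at the transition state and a bond order of 0.19 for C5-O4. Within the partners, the computation yields a bond order of 1.69 for C6-C5, a bond order of 2.11 for C8-N9 and a bond order of 1.36 for N9-O4. Which partner gives electrons? The substrate has given up electron density at the transition state, and the cyclohexyl nitrile oxide has taken up electron density at the saddle point.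

How high is the step? Numbers mean gas-phase electronic energy, counted from the complex of both partners. For this step the calculation returns an activation barrier of 17.5 kcal/mol. The blind forecast of 15.0 kcal/mol for the barrier came out 2.5 kcal/mol too low. The step as a whole has a reaction energy of -44.1 kcal/mol between the two end minima. The start is one located arrangement of the partners, in one conformer, which need not be the lowest.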